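Start with what is drawn. The reactant `N[c:3]1n[c:6](N)[nH:8][c:9]1N` is a five-membered ring of three carbons and two nitrogens, and each of the three carbons carries an amino group. C6 sits between the two ring nitrogens, and one of these is N8, which bears a hydrogen. N8 is also bonded to C9, and C9 is bonded to C3. The product `[H]/[N:8]=[C:9](\N)[C@:3]1(N)N=[C:6]1N` has a three-membered ring made of C3, C6 and the unlabelled ring nitrogen. C3 keeps its amino group and now carries C9 as a side arm outside the small ring. On that arm N8 is drawn with a double bond to C9, and it still holds its hydrogen.

Two bonds do the main work. N8-C6 breaks. C6-C3 forms. In the drawing, C9-C3 drops to a single bond and N8-C9 rises to a double bond. The reacting atoms C6, N8, C9 and C3 form a ring of four atoms at the transition state, so C6 passes from N8 to C3 across C9.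

From the structures alone a forecaster expected a costly step. The forecaster reasoned that the stable five-membered ring is given up for a small ring with a double bond in it. It thought that the amino groups would help, but that their help would not outweigh these costs. The forecaster judged the product to lie well above the reactant, so it expected a late transition state that would look like the small ring. On timing the forecaster argued that N8-C6 would have to stretch before C6 could swing over C9 toward C3. It expected the carbon-carbon bond to close only once the carbon-nitrogen bond was gone, so the path should show two separate stages.

Now to the calculation, and two conventions come before any number. For the energies, barriers are counted from the minimum at the reactant end of the path; unless something else is named they are given in electronic energy, in the gas phase, at B3LYP-D3(BJ)/def2-SVP. For the bonds, by bond order is meant the Wiberg bond order in the IAO basis, by charge the IAO charge.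

What do the two main bonds look like on the way up from the reactant end? 26% into the stretch of the path in which the bonds change, the electronic energy at B3LYP-D3(BJ)/def2-SVP in the gas phase stands at 49.0 kcal/mol above the minimum at the reactant end of the path; C6-C3 is 2.13 Å long (bond order 0.08), N8-C6 is 1.85 Å long (0.69).

How high is the top of the path? The climb comes out as a barrier of 76.6 kcal/mol in electronic energy above the minimum at the reactant end of the path at B3LYP-D3(BJ)/def2-SVP in the gas phase. Single-point energies on the same geometries give a barrier of 78.4 kcal/mol in electronic energy above the minimum at the reactant end of the path at ωB97M-V/def2-TZVP//B3LYP-D3(BJ)/def2-SVP in the gas phase. On the height, the blind forecast of 63.0 kcal/mol for the barrier in electronic energy above the minimum at the reactant end of the path at B3LYP-D3(BJ)/def2-SVP in the gas phase lies 13.6 kcal/mol under the calculated value.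

Where along the bond changes does that top sit? The transition state comes at 64% of the stretch of the path in which the bonds change. The blind forecast that the transition state would be late does not hold: judged by how far the bond changes have come, the transition state is central.

The next thing to look at is each of the two main bonds on its own. N8-C6 reaches half of its change at 32% of the stretch of the path in which the bonds change. C6-C3 reaches half of its change at 70% of that stretch. Now the sequence: the blind forecast that N8-C6 would change before C6-C3 along the path holds: along the path C6-C3 lags behind N8-C6.

That leaves the overall form of the path between its two ends. The forecast that the path would run in two stages does not hold: the path has a single stage.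

Finally, look at the molecule near the product end, where the three-membered ring is in place and N8 stands on the side arm. 99% into the stretch of the path in which the bonds change, the electronic energy at B3LYP-D3(BJ)/def2-SVP in the gas phase stands at 53.5 kcal/mol above the minimum at the reactant end of the path; C6-C3 is 1.52 Å long (bond order 0.88), N8-C6 is 2.44 Å long (0.05).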